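`[H]/N=[C:7]1\CO[CH:9]=[CH:2][NH:4]1`

Two bonds define this step: C7-C9 forms and N4-C7 breaks. In the reactant `[H]/N=[C:7]1\CO[CH:9]=[CH:2][NH:4]1`, N4 is a ring nitrogen that carries a hydrogen and links C7, the carbon of the exocyclic imine, to C2. C2 is joined by a double bond to C9, and C9 bears the ring oxygen. The ring as drawn has six members. When C7 leaves N4 and attaches to C9, the chain running through the oxygen and the methylene group stays intact, so the product `[H]/N=[C:7]1\CO[CH:9]1/[CH:2]=[N:4]/[H]` holds a ring of four members made of C7, the methylene carbon, the oxygen and C9. C2 and N4 are left outside that ring as a side chain on C9. The drawn structures also show the accompanying changes: N4-C2 rises to a double bond, and C9-C2 drops to a single bond. The atoms C7, C9, C2 and N4 are thus all involved, and at the saddle point the reacting atoms form a ring of four atoms. The saddle point and the minima on both sides were optimised at B3LYP-D3(BJ)/def2-SVP, and the remaining levels are single points on those structures. How high is the barrier of this migration of C7 from nitrogen to carbon, and how does the number depend on the level that is named with it? A convention comes before any energy: unless something else is named, an energy here is an electronic energy at B3LYP-D3(BJ)/def2-SVP in the gas phase, and a barrier is counted from the minimum at the reactant end of the path. For the barrier itself, with the saddle point and the minima on both sides kept as optimised at B3LYP-D3(BJ)/def2-SVP, the barrier in electronic energy above the minimum at the reactant end of the path in the gas phase comes to 93.1 kcal/mol at B3LYP-D3(BJ)/def2-SVP, 92.8 kcal/mol at B3LYP/def2-SVP, 94.9 kcal/mol at M06-2X/def2-TZVP and 91.7 kcal/mol at ωB97M-V/def2-TZVP.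

What does the reaction energy come to at the same four levels? The geometry's own level yields a 35.6 kcal/mol reaction energy in electronic energy between the minima at the two ends of the path at B3LYP-D3(BJ)/def2-SVP in the gas phase. With the dispersion term left out, the calculation gives a 34.8 kcal/mol reaction energy in electronic energy between the minima at the two ends of the path at B3LYP/def2-SVP//B3LYP-D3(BJ)/def2-SVP in the gas phase. Next stands a 33.8 kcal/mol reaction energy in electronic energy between the minima at the two ends of the path at M06-2X/def2-TZVP//B3LYP-D3(BJ)/def2-SVP in the gas phase. The fourth value is a 30.5 kcal/mol reaction energy in electronic energy between the minima at the two ends of the path at ωB97M-V/def2-TZVP//B3LYP-D3(BJ)/def2-SVP in the gas phase.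

The shifts of the barrier against the geometry's own level are taken in the same sequence. As for the dispersion term, at B3LYP-D3(BJ)/def2-SVP, in electronic energy, the D3(BJ) dispersion term moves the barrier, counted from the minimum at the reactant end of the path, by 0.3 kcal/mol, which counts as about the same. Set against B3LYP-D3(BJ)/def2-SVP, M06-2X/def2-TZVP//B3LYP-D3(BJ)/def2-SVP raises the barrier, counted from the minimum at the reactant end of the path, by 1.7 kcal/mol, both in electronic energy in the gas phase. Set against B3LYP-D3(BJ)/def2-SVP, ωB97M-V/def2-TZVP//B3LYP-D3(BJ)/def2-SVP lowers the barrier, counted from the minimum at the reactant end of the path, by 1.4 kcal/mol, both in electronic energy in the gas phase.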